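`O=[C:3]=[CH:2]F.CC(C)[CH:7]=[O:8]>>CC(C)[C@H:7]1[C@H:2](F)[C:3](=O)[O:8]1`

`O=[C:3]=[CH:2]Br.CC(C)[CH:7]=[O:8]>>CC(C)[C@@H:7]1[C@@H:2](Br)[C:3](=O)[O:8]1`

The two reactions shown share their class: either one, taken from left to right as drawn, is a [2+2] cycloaddition of a ketene with a carbonyl compound to a beta-lactone.

Same in the fluoro member and the bromo member: the left-hand side holds one aldehyde, with C7 doubly bonded to O8, and one ketene, with C2 doubly bonded to C3. Each right-hand side is a single molecule with a four-membered ring. Its ring atoms are C2, C3, O8 and C7. Two bonds form, shared by both members: C2-C7 and C3-O8. Both reacting double bonds of the left-hand side are gone: C2-C3 drops to a single bond, and C7-O8 drops to a single bond. The one group changed is the halogen: fluorine in the fluoro member, bromine in the bromo member. On the left-hand side it sits on C2 of the ketene. On the right-hand side it sits on C2 of the ring. So on both sides it stands directly on an atom whose bonds change.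

The level B3LYP-D3(BJ)/def2-SVP and the gas phase are common to the four reaction energies; lower means more negative or less positive, and a lower member is named only where the two differ by more than 1.0 kcal/mol; the same structures, optimised at B3LYP-D3(BJ)/def2-SVP, are used for both kinds of energy, and the harmonic frequencies come from that level; either member's reaction energy is a difference between the separate, relaxed molecules of the two sides: right-hand side less left-hand side; each free energy is that of ideal gases at 1 atm and 298.15 K; a product that is one molecule has less free motion than the two reactants had, and only the free energy counts that loss of entropy.

In electronic energy, -44.5 kcal/mol is computed as the reaction energy of the fluoro member, -36.7 kcal/mol as that of the bromo member; the fluoro member's reaction energy is the lower of the two, by 7.8 kcal/mol.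

For the reaction energy in free energy the calculation returns -26.4 kcal/mol for the fluoro member and -18.6 kcal/mol for the bromo member, so that the fluoro member lies 7.8 kcal/mol lower.

The difference, the bromo member's reaction energy less the fluoro member's, is itself a reaction energy: that of a formal exchange, the bromo member's reaction run forwards and the fluoro member's run backwards.

The fluoro member's reaction energy shifts by +18.1 kcal/mol between electronic energy and free energy; the bromo member's shifts by +18.1 kcal/mol: the difference stays at +7.8 kcal/mol, the same to the tenth.

For this class the count runs over 461 pairs, which draw on 357 reactions: by size, reaction energies shift by 18.1 kcal/mol in the median and differences change by 0.3 kcal/mol; eight in ten differences change by no more than 0.7 kcal/mol; ranking is possible in electronic energy for 393 pairs: in free energy the ranking comes out the same in 378, opposite in none, too close to call in 15; that count includes this pair.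

For a pair of the class that was not counted, estimate the difference in free energy by the one in electronic energy; eight times out of ten the two lie within 0.7 kcal/mol; the lower member stays the lower in 378 of 393 pairs that can be ranked; for a single reaction energy the median shift is 18.1 kcal/mol, two times the difference's 0.3 kcal/mol or more; the counts compare one setting with the other and give no verdict on the harmonic treatment.

In this pair the difference is the same to the tenth at both settings, within the rule's 0.7 kcal/mol; the fluoro member stays the lower member, in electronic energy and in free energy.

How often such an estimate holds was counted on some computed cases of the class; for further cases it may hold less often.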